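State how high the barrier of the step below is, and how its value depends on the kind of energy, the level of theory and the medium.

The step is drawn as `[CH:3]#[N+:5][S-:8].c1ccc([C:6](c2ncco2)=[O:2])cc1>>c1ccc([C@@:6]2(c3ncco3)[S:8][N:5]=[CH:3][O:2]2)cc1`. On the carbonyl carbon C6 sit a phenyl ring and an oxazole ring, the latter joined through the carbon between its nitrogen and its oxygen, and O2 is the carbonyl oxygen. In the other partner, C3 carries one hydrogen and a triple bond to N5, which has a formal positive charge. N5 is bonded to S8, which has a formal negative charge. C3-O2 forms and S8-C6 forms. O2-C6 drops to a single bond, and C3-N5 is drawn triple on the left and double on the right. The product holds a new five-membered ring.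

The step drawn here, read from left to right, is a 1,3-dipolar cycloaddition of a nitrile sulfide to a carbonyl group.

How high does the saddle point of this step stand? Which figure goes with which kind of energy, and how far does it travel with the level and the solvent?

Unless something else is named, an energy here is an electronic energy at ωB97M-V/def2-TZVP on geometries from B3LYP-D3(BJ)/def2-SVP in the gas phase, and a barrier is counted from the separated molecules. For this step the calculation finds a barrier in electronic energy above the separated molecules at ωB97M-V/def2-TZVP//B3LYP-D3(BJ)/def2-SVP in the gas phase that comes to 7.4 kcal/mol.

The bare electronic energy is the start of the ladder. Zero-point energy is the next term, and with it the step has a barrier in electronic energy with zero-point energy above the separated molecules at ωB97M-V/def2-TZVP//B3LYP-D3(BJ)/def2-SVP in the gas phase that comes to 8.6 kcal/mol. Enthalpy is the next kind, with a barrier in enthalpy above the separated molecules at ωB97M-V/def2-TZVP//B3LYP-D3(BJ)/def2-SVP in the gas phase that comes to 7.9 kcal/mol.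

The free energy of activation is the free energy of the saddle point minus that of the starting molecules, each taken at the same temperature and standard state. With every mode harmonic, the computed figure is a barrier in free energy (harmonic, 1 atm) above the separated molecules at ωB97M-V/def2-TZVP//B3LYP-D3(BJ)/def2-SVP in the gas phase that comes to 19.7 kcal/mol. Another treatment of the low modes gives a barrier in free energy (low modes after Grimme, 1 atm) above the separated molecules at ωB97M-V/def2-TZVP//B3LYP-D3(BJ)/def2-SVP in the gas phase that comes to 20.3 kcal/mol. Moved to the other standard state, the harmonic treatment yields a barrier in free energy (harmonic, 1 M) above the separated molecules at ωB97M-V/def2-TZVP//B3LYP-D3(BJ)/def2-SVP in the gas phase that comes to 17.8 kcal/mol. The same standard state with the Grimme treatment yields a barrier in free energy (low modes after Grimme, 1 M) above the separated molecules at ωB97M-V/def2-TZVP//B3LYP-D3(BJ)/def2-SVP in the gas phase that comes to 18.5 kcal/mol.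

The barrier in electronic energy above the separated molecules in the gas phase, always with the saddle point and the minima on both sides as optimised at B3LYP-D3(BJ)/def2-SVP, comes to 2.1 kcal/mol at B3LYP-D3(BJ)/def2-SVP, 10.3 kcal/mol at B3LYP/6-31G(d), 7.3 kcal/mol at M06-2X/6-31G(d), 9.0 kcal/mol at ωB97X-D/6-311+G(d,p) and 7.4 kcal/mol at ωB97M-V/def2-TZVP.

Each of these can also be read against the level of the geometries. Taking them in turn, set against B3LYP-D3(BJ)/def2-SVP, B3LYP/6-31G(d)//B3LYP-D3(BJ)/def2-SVP raises the barrier, counted from the separated molecules, by 8.2 kcal/mol, both in electronic energy in the gas phase, and set against B3LYP-D3(BJ)/def2-SVP, M06-2X/6-31G(d)//B3LYP-D3(BJ)/def2-SVP raises the barrier, counted from the separated molecules, by 5.2 kcal/mol, both in electronic energy in the gas phase. The last of the row is this: set against B3LYP-D3(BJ)/def2-SVP, ωB97X-D/6-311+G(d,p)//B3LYP-D3(BJ)/def2-SVP raises the barrier, counted from the separated molecules, by 6.9 kcal/mol, both in electronic energy in the gas phase.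

Two solvents, each with two continuum models, complete the comparison. For the first solvent, going from the gas phase to a conductor-like polarizable continuum model of acetonitrile at B3LYP-D3(BJ)/def2-SVP, in electronic energy, raises the barrier, counted from the separated molecules, by 3.9 kcal/mol, and going from the gas phase to the SMD (solvation model based on density) continuum model of acetonitrile at B3LYP-D3(BJ)/def2-SVP, in electronic energy, raises the barrier, counted from the separated molecules, by 3.8 kcal/mol. For the second solvent, going from the gas phase to a conductor-like polarizable continuum model of toluene at B3LYP-D3(BJ)/def2-SVP, in electronic energy, raises the barrier, counted from the separated molecules, by 2.0 kcal/mol, and going from the gas phase to the SMD (solvation model based on density) continuum model of toluene at B3LYP-D3(BJ)/def2-SVP, in electronic energy, raises the barrier, counted from the separated molecules, by 2.7 kcal/mol.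

Where does the step lead? The path ends with a -19.0 kcal/mol reaction energy in electronic energy between the minima at the two ends of the path at B3LYP-D3(BJ)/def2-SVP in the gas phase. The step shows a -28.9 kcal/mol reaction energy in electronic energy between the minima at the two ends of the path at ωB97M-V/def2-TZVP//B3LYP-D3(BJ)/def2-SVP in the gas phase.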